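First, the step itself: `C[C@H]1C[C:6](=[O:1])[C@@H]2O[C@H]1OC2(C)C.[IrH+:7]<-1<-2<-3<-4<-5(<-[c]6(C)[c]4(C)[c-]3(C)[c]1([c]26C)C)[O:5]CC[NH:3]5C>>C[C@H]1C[C@@H:6]([OH:1])[C@@H]2O[C@H]1OC2(C)C.[Ir+:7]1<-2<-3<-4<-5([N:3](CC[O:5]1)C)<-[c]1(C)[c]5(C)[c]2(C)[c]3(C)[c-]41C`. By the drawing, C6-H7 and O1-H3 form while Ir7-H7 and N3-H3 break. What happens here is the reduction of a carbonyl group by an iridium hydride and the amine bound beside it. The ligands of Ir7 at the start include pentamethylcyclopentadienyl and an amino alkoxide. On Ir7 sits the hydride H7, and a carbon chain links O5 to N3, which carries a methyl group and H3. The neural network potential OrbMol v2 supplied both energies and geometries. The whole is neutral, as the charges drawn on the metal and on its ring cancel. At the start and at the end the two molecules form one complex. The ketone is bicyclic, with O1 on C6 and an ether oxygen on the neighbouring ring carbon.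

The forecaster saw the drawing, the kind of step, the method and a note on the starting form, and no number. The forecaster read the metal as a saturated piano stool, with the hydride H7 and the acidic H3 ready to pass to the carbonyl from outside the coordination sphere, and with no prior attachment of the ketone to iridium. It took the start to be a hydrogen-bonded encounter complex, perhaps helped by the alkoxide O5. It expected the hydride to lead and the proton to lag a little, in a single concerted but asynchronous step. It reasoned that the electron-rich methylated ring made the hydride nucleophilic and the ether oxygen made C6 electrophilic, while the gem-dimethyl bridge, the ring methyl and the crowded metal ring added some steric cost, which left a modest barrier. It judged that the strong new carbon-hydrogen and oxygen-hydrogen bonds roughly paid for forming the unsaturated amido alkoxide, itself eased by donation from nitrogen and oxygen and by the new alcohol hydrogen-bonding back to the complex, and it settled on a step slightly downhill. At the saddle point it pictured H7 only modestly stretched from iridium and C6-H7 still long.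

Here is what the calculation found, starting with the bonds in play. At the start Ir7-H7 is 1.60 Å, at the saddle point 1.92 Å. N3-H3 is 1.02 Å at the start and 1.17 Å in the transition state. C6-H7 is 1.21 Å in the transition structure and 1.10 Å at the end. At the end O1-H3 reads 0.98 Å. The hydride still bridges metal and carbon at the saddle point, nearer to carbon, while the proton is on the move. No length is given for O1-H3 in the transition state, where the method is less certain. The angle N3-H3-O1 is 170° in the transition structure. At the start O1-C6 is 1.21 Å, at the saddle point 1.33 Å, at the end 1.41 Å. Around the metal, the chelate tells its own part. At the transition state Ir7-N3 stands at 2.10 Å; it is 2.17 Å at the start and 1.96 Å at the end. Ir7-O5 comes to 2.01 Å at the saddle point, against 2.06 Å at the start and 1.97 Å at the end.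

OrbMol v2 was fitted to ωB97M-V/def2-TZVPD, and a small network trained at this level on like steps corrected the electronic energies. Zero-point energy is missing from the electronic energies, while a hydrogen moves in this step. Values are gas-phase electronic energy, measured from the starting form. The step takes a climb of 13.3 kcal/mol to the saddle point. A single conformer and arrangement of the partners was followed, and a lower one may exist. The step ends 1.2 kcal/mol below its start. The earlier and later steps of the cycle were left out.

Now set the forecast beside these figures. The guess of 10.0 kcal/mol for the barrier turned out 3.3 kcal/mol too low. The guess for end minus start, -2.0 kcal/mol, came out 0.8 kcal/mol too low. On C6-H7 at the saddle the forecaster offered 1.60 Å, which is 0.39 Å too long. The guess for Ir7-H7 in the transition structure, 1.73 Å, turned out 0.19 Å too short.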